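Which alkyne carbon ends up bonded to sulfur when `[S-][N+]#Cc1ccccc1` meets `C#Cc1ccccc1F`, and how high is the barrier for each way round?

Good question, and we can begin with the drawings, taking the atoms one at a time. In `c1ccc([C:6]#[N+:1][S-:4])cc1` a phenyl group sits on C6, C6 is triply bonded to N1, and N1 carries S4. Nitrogen bears the formal positive charge and sulfur the formal negative one. In `Fc1ccccc1[C:7]#[CH:2]` an ortho-fluorophenyl group sits on C7, and C7 is triply bonded to C2, which carries a hydrogen. That gives two different ends on each molecule: C6 and S4 on one, C7 and C2 on the other.

Two ends can meet two ends in two ways, and that is the fork. On the substituted carbon at carbon path, `c1ccc([C:6]#[N+:1][S-:4])cc1.Fc1ccccc1[C:7]#[CH:2]>>Fc1ccccc1-[c:7]1[c:6](-c2ccccc2)[n:1][s:4][cH:2]1`, C6-C7 forms and S4-C2 forms, and the ring closes to `Fc1ccccc1-c1csnc1-c1ccccc1`. There the two aryl groups stand on neighbouring ring atoms. On the substituted carbon at sulfur path, `c1ccc([C:6]#[N+:1][S-:4])cc1.Fc1ccccc1[C:7]#[CH:2]>>Fc1ccccc1-[c:7]1[s:4][n:1][c:6](-c2ccccc2)[cH:2]1`, C6-C2 forms and S4-C7 forms, giving `Fc1ccccc1-[c:7]1[cH:2][c:6](-c2ccccc2)[n:1][s:4]1`. There C2 stands between the two carbons that carry the aryl groups. Each product holds a five-membered ring of three carbons, one nitrogen and one sulfur. Keep the labels in mind as you draw this for yourself: N1 stays bonded to C6 and S4 in both products, and C2 keeps its hydrogen in both.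

What would one expect from these structures alone? The forecaster reasoned that the sulfur end would be the soft, electron-rich terminus with the largest frontier amplitude. It reasoned that the electrophilic amplitude of the alkyne would be greatest at C7, where the aryl group could spread charge into its ring, but this premise is probably mistaken, as in an arylacetylene that amplitude is usually larger at the terminal carbon, here C2. From that premise the forecaster argued that S4 should pair with C7, leaving C2 for C6. The forecaster reasoned that a bond from C7 to C6 would force the ortho-fluorophenyl group and the phenyl group straight at one another. The forecaster thought that the long reach of sulfur would keep those two aryl groups apart. The forecaster expected that the substituted carbon at sulfur path would have the lower barrier, and it guessed the size of the gap.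

What follows is electronic energy at ωB97M-V/def2-TZVP on geometries from B3LYP-D3(BJ)/def2-SVP in the gas phase, with each barrier counted from the separated molecules, wherever nothing else is named. The blind forecast that the substituted carbon at sulfur path would have the lower barrier does not hold: the barrier in electronic energy above the separated molecules at ωB97M-V/def2-TZVP//B3LYP-D3(BJ)/def2-SVP in the gas phase on the substituted carbon at sulfur path, 11.6 kcal/mol, is higher than that on the substituted carbon at carbon path, 8.2 kcal/mol. As to the size of the separation, the blind forecast of 2.0 kcal/mol for the gap by which the substituted carbon at sulfur path would lie below the other, both barriers taken in electronic energy above the separated molecules at ωB97M-V/def2-TZVP//B3LYP-D3(BJ)/def2-SVP in the gas phase, came out 5.4 kcal/mol too large.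

Now let us follow each path up to its saddle point, where the two new bonds are still in the making. The bond orders are of Wiberg's kind, in the IAO basis and the charges are IAO charges, at B3LYP-D3(BJ)/def2-SVP. The optimised structure on the first path has 2.39 Å for C6-C7 and 2.51 Å for S4-C2 at the transition state of the substituted carbon at carbon path. Its counterpart on the second path has 2.22 Å for C6-C2 and 2.92 Å for S4-C7 at the transition state of the substituted carbon at sulfur path. As for position along each path, the transition state is early in both paths.

With those geometries in view, we can lay the two barriers side by side. In the calculation, the barrier in electronic energy above the separated molecules at ωB97M-V/def2-TZVP//B3LYP-D3(BJ)/def2-SVP in the gas phase of the substituted carbon at carbon path lies 3.4 kcal/mol below that of the substituted carbon at sulfur path. The substituted carbon at carbon path is favoured over the substituted carbon at sulfur path, of the paths computed. For comparison, the barrier in electronic energy above the separated molecules at B3LYP-D3(BJ)/def2-SVP in the gas phase on the substituted carbon at sulfur path, 6.6 kcal/mol, is higher than that on the substituted carbon at carbon path, 4.4 kcal/mol.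

The next place to look is the far end of each path, the two products. Here, the reaction energy in electronic energy between the separate, relaxed molecules of the two sides at ωB97M-V/def2-TZVP//B3LYP-D3(BJ)/def2-SVP in the gas phase on the substituted carbon at sulfur path, -86.4 kcal/mol, and that on the substituted carbon at carbon path, -85.6 kcal/mol, are about the same.

That leaves the saddle points themselves, and the charges on the reacting atoms are what we can set side by side there. On the alkyne carbons of the first path the calculation has -0.08 e on C7 at the transition state of the substituted carbon at carbon path and -0.20 e on C2. The second path shows -0.24 e on C2 at the transition state of the substituted carbon at sulfur path and 0.00 e on C7. Moving to the other molecule, take its carbon end, where the charge on C6 at the transition state of the substituted carbon at sulfur path, 0.11 e, and that at the transition state of the substituted carbon at carbon path, 0.12 e, are about the same. At its sulfur end, the charge on S4 at the transition state of the substituted carbon at sulfur path, 0.03 e, is more negative than that at the transition state of the substituted carbon at carbon path, 0.08 e.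

Does the charge on S4 at the transition state go along with the barrier in this pair?

In this pair the lower barrier in electronic energy above the separated molecules at ωB97M-V/def2-TZVP//B3LYP-D3(BJ)/def2-SVP in the gas phase goes with the more positive charge on S4 at the transition state.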